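`C[C@H:7]1[C:6](=O)[O:3][CH2:1][CH:9]=[C:2]1F>>C/[CH:7]=[C:2](/F)[CH:9]=[CH2:1].O=[C:6]=[O:3]`

`C[C@@H:7]1[C:6](=O)[O:3][CH2:1][CH:9]=[C:2]1c1ccccc1>>C/[CH:7]=[C:2](/c1ccccc1)[CH:9]=[CH2:1].O=[C:6]=[O:3]`

One class holds both reactions shown: taken from left to right as drawn, either one is a retro-hetero-Diels-Alder loss of carbon dioxide from a 3,6-dihydro-2-pyranone to a diene.

One group separates the two reactions: the fluoro member has a fluorine atom on C2, and the phenyl member has a phenyl ring on that same carbon. The left-hand side of each reaction is a single molecule, a six-membered ring that holds an ester link and one carbon-carbon double bond. The right-hand side of each is two molecules: an open-chain diene and carbon dioxide. The bond changes are the same in both members. C7-C6 breaks and C1-O3 breaks, and the ring is gone on the right-hand side. C7-C2 rises to a double bond, C9-C1 rises to a double bond, and C2-C9 drops to a single bond. O3-C6 rises to a double bond, and C6 with its two oxygen atoms makes up the carbon dioxide. On the left-hand side, the changed group sits on C2, a ring carbon bonded to C7 and C9, and both of those bonds change. On the right-hand side, the group stands on C2 again, the diene carbon between C7 and C9.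

The same structures, optimised at B3LYP-D3(BJ)/def2-SVP, are used for both kinds of energy, and the harmonic frequencies come from that level; the reaction energies compared come from the single level B3LYP-D3(BJ)/def2-SVP, for the gas phase; reaction energies are ranked with their signs, the more negative being the lower, and not ranked at 1.0 kcal/mol or less apart; either member's reaction energy is a difference between the separate, relaxed molecules of the two sides: right-hand side less left-hand side; free energy is meant at 298.15 K, with each molecule as an ideal gas at 1 atm; two product molecules have more free motion than the one reactant had, and only the free energy counts that gain of entropy.

The reaction energies in electronic energy are 0.2 kcal/mol (the fluoro member) and 3.2 kcal/mol (the phenyl member); the fluoro member's reaction energy is the lower of the two, by 3.0 kcal/mol.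

Taken in free energy, the reaction energy is -14.2 kcal/mol in the fluoro member's case and -11.6 kcal/mol in the phenyl member's: a difference of 2.6 kcal/mol, and the fluoro member lies lower.

The difference, the phenyl member's reaction energy less the fluoro member's, is itself a reaction energy: that of a formal exchange, the phenyl member's reaction run forwards and the fluoro member's run backwards.

The fluoro member's reaction energy shifts by -14.4 kcal/mol between electronic energy and free energy; the phenyl member's shifts by -14.8 kcal/mol; the difference was +3.0 kcal/mol and becomes +2.6 kcal/mol: a change of 0.4 kcal/mol.

In this class, where 300 pairs of 247 reactions are counted, the median shift of a reaction energy is 14.4 kcal/mol in size, the median change of a difference 0.5 kcal/mol; eight in ten differences change by 1.2 kcal/mol or less; a lower member can be named in electronic energy in 215 pairs: in free energy the same member is lower in 176, the other in 1, and the call is too close in 38; that count includes this pair.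

For a pair of the class that was not counted, take the difference as it stands in electronic energy and use that value in free energy: eight pairs out of ten stay within 1.2 kcal/mol; in 176 of the 215 ranked pairs the lower member stays the same; single reaction energies are shifted at least twice as much, 14.4 kcal/mol against 0.5 kcal/mol in the median; the counts compare one setting with the other and give no verdict on the harmonic treatment.

Carried over unchanged, this pair's difference would be off by 0.4 kcal/mol, within the 1.2 kcal/mol allowed; the ranking is the same both times: the fluoro member lies lower in electronic energy and in free energy.

How often such an estimate holds was counted on some computed cases of the class; for further cases it may hold less often.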